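Given `C=N/[CH:6]=[C:5](\[N:2](C)C)[CH3:3]>>C=N/[CH:6]=[C:5](\[NH+:2](C)C)[CH2-:3]`, with N2-H3 to be made and C3-H3 to be broken, what does this step do to its atoms, and what barrier does it have? The steps classed with this one are steps that start from one molecule, taken from two public data sets and computed anew; they share one pattern of bonds with it: a hydrogen-nitrogen bond forms and a carbon-hydrogen bond breaks. For the class it counts which bonds change and which of them share an atom, nothing else in the molecule; no member has more than 9 non-hydrogen atoms.

The answer starts from the reactant, a neutral open chain with no ring and no formal charge. The carbon C5 bears three partners: the methyl carbon C3, whose three hydrogens include H3; the dimethylamino nitrogen N2; and C6, through a double bond. C6 holds one hydrogen and an unlabelled imine nitrogen, and that nitrogen ends in a double bond to a terminal methylene. N2 carries its two methyl groups and, as drawn, no hydrogen. C3 and N2 are both attached to C5, so H3 starts and ends on atoms one bond away from the same carbon. The step is a shift of H3 within one molecule: C3-H3 breaks, and N2-H3 is the new bond. In the product, N2 bears the former H3 and the two methyl groups and has a formal positive charge, while C3, left with two hydrogens, is a methylene end with a formal negative charge. These two formal charges cancel, and the product is neutral overall.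

Electronic energies in the gas phase, barriers from the minimum at the reactant end of the path; both levels on geometries from B3LYP-D3(BJ)/def2-SVP. At B3LYP/def2-SVP this step's barrier is 70.5 kcal/mol, at B3LYP-D3(BJ)/def2-SVP 69.7 kcal/mol: a move by -0.8 kcal/mol. Of its class 223 steps are computed alike: for them that move has a median of -0.2 kcal/mol, and eight of ten lie between -0.6 kcal/mol and +0.2 kcal/mol: this step lies under the lower end of that span. Between B3LYP/def2-SVP and B3LYP-D3(BJ)/def2-SVP the class's median move is small, -0.2 kcal/mol: on a next step of this class computed alike it is the allowance that counts: 0.4 kcal/mol around the barrier at B3LYP/def2-SVP with the median added, as in eight of ten or more of these steps. This step's own barriers, 70.5 kcal/mol at B3LYP/def2-SVP and 69.7 kcal/mol at B3LYP-D3(BJ)/def2-SVP, differ by 0.8 kcal/mol; the sum with the median, 70.3 kcal/mol, is 0.6 kcal/mol off, outside the allowance. This step is one of the 223 steps counted.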